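`CN(C)C(=O)[c:7]1[n:8][n:4][cH:11][n:9][n:2]1.[CH:10]#[CH:1]`

A dimethylamide group sits on C7 of the six-membered ring in `CN(C)C(=O)[c:7]1[n:8][n:4][cH:11][n:9][n:2]1`, and a hydrogen sits on C11; in `[CH:10]#[CH:1]`, C10 and C1 each bear one hydrogen. The step as drawn is `CN(C)C(=O)[c:7]1[n:8][n:4][cH:11][n:9][n:2]1.[CH:10]#[CH:1]>>CN(C)C(=O)[C@@:7]12[N:8]=[N:4][C@@H:11]([N:9]=[N:2]1)[CH:1]=[CH:10]2`.

The step drawn here, read from left to right, is a Diels-Alder reaction of an azine with an alkyne.

What is the ring? It is a tetrazine: from C7 it runs through N8, N4, C11, N9 and N2 back to C7, with two nitrogens between its two carbons on each side. The other molecule is ethyne, with C10 and C1 joined by a triple bond.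

Which bonds are new? Two form: C7-C10 and C11-C1.

What becomes of the bonds already there? C10-C1 is drawn double in the product. C7-N2, C7-N8, N9-C11 and N4-C11 each drop to a single bond, while N2-N9 and N8-N4 each rise to a double bond.

What stands at the reacting atoms in the product? C7 is bonded to the carbonyl carbon of the dimethylamide group, N8, N2 and C10; C11 is bonded to its hydrogen, N4, N9 and C1. Three links of two atoms each, N8 with N4, N2 with N9 and C10 with C1, join C7 to C11.

Nothing was optimised in a solvent model: the gas-phase geometries are kept, and the energy in such a model is computed on them as they are; every barrier here is an electronic energy at B3LYP-D3(BJ)/def2-SVP; a barrier is counted from the separated molecules.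

From a conductor-like polarizable continuum model of acetonitrile to the SMD (solvation model based on density) continuum model of acetonitrile this step's barrier goes from 11.4 kcal/mol to 12.7 kcal/mol, and the shift is +1.3 kcal/mol.

With 182 steps of this class counted, the same change of model shifts the barrier by +1.8 kcal/mol in the median, and by +1.3 kcal/mol to +2.3 kcal/mol in eight of ten; this step is one of the counted; it lies at the lower edge of that span.

Turning to a further step of this class, the barrier in the conductor-like model of acetonitrile plus 1.8 kcal/mol serves as the estimate of the one in the SMD model of acetonitrile, in most cases within 0.5 kcal/mol, the farthest that the span runs from its median; such a margin leaves each model's own error aside.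

Taking this step as the case, 11.4 kcal/mol plus 1.8 kcal/mol is 13.2 kcal/mol; the barrier computed in the SMD model of acetonitrile is 12.7 kcal/mol; the two lie 0.5 kcal/mol apart, inside the margin; the barrier in the conductor-like model of acetonitrile, left as it is, lies 1.3 kcal/mol from the value computed in the SMD model of acetonitrile.

How often such an estimate holds was counted on some computed cases of the class; for further cases it may hold less often.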